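Which molecules stand on each side of the step `COC(=O)[CH2:6][CH2:7][O:3][C:9](C(F)(F)F)=[O:5]>>COC(=O)[CH:6]=[CH2:7].FC(F)(F)[C:9](=[O:3])[OH:5]`, and which bonds change between them?

The left side holds one molecule, `COC(=O)[CH2:6][CH2:7][O:3][C:9](=[O:5])C(F)(F)F`. Its reacting carbons are two neighbouring methylene carbons. C6 carries the methyl ester group and, as one of its two hydrogens, H6. C7 carries O3, the oxygen that links the chain to a trifluoroacetyl group. C9 is the carbonyl carbon of that group, bonded to O3, to the carbonyl oxygen O5 and to the trifluoromethyl group.

The step drawn here, read from left to right, is an ester pyrolysis (syn elimination of an acid from a carboxylic or carbonic ester).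

The right side holds two molecules: methyl acrylate, `[CH2:7]=[CH:6]C(=O)OC`, and trifluoroacetic acid, `[O:3]=[C:9]([OH:5])C(F)(F)F`. Two bonds are gone on the product side: H6-C6 breaks and C7-O3 breaks. One bond is new: H6-O5 forms, as H6 passes from C6 to O5. C6-C7 rises to a double bond, with the methyl ester group on C6 and C7 as the terminal methylene. O3-C9 rises to a double bond and C9-O5 drops to a single bond. O3, the ester oxygen of the reactant, is the carbonyl oxygen of the acid, and O5 is its hydroxyl oxygen.

The geometries come from B3LYP-D3(BJ)/def2-SVP and stay the same at both levels; each reaction energy is taken between the separate, relaxed molecules of the two sides; the energies are electronic, in the gas phase.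

From B3LYP-D3(BJ)/def2-SVP to ωB97M-V/def2-TZVP this step's reaction energy goes from 20.9 kcal/mol to 18.3 kcal/mol: the reaction energy shifts by -2.6 kcal/mol.

In this class, with 220 steps counted, shifts run from -3.3 kcal/mol to -0.9 kcal/mol in eight cases of ten, with a median of -2.0 kcal/mol; this step is among those counted and lies inside that span.

On a further step of the class, the class's rule gives its reaction energy at ωB97M-V/def2-TZVP as the one at B3LYP-D3(BJ)/def2-SVP less 2.0 kcal/mol, allowing 1.3 kcal/mol (how far the span above reaches from its median); such a margin covers the move from one level to the other and says nothing of the error left at the second.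

On this step: 20.9 kcal/mol less 2.0 kcal/mol gives 18.9 kcal/mol, against 18.3 kcal/mol at ωB97M-V/def2-TZVP, a gap of 0.6 kcal/mol, inside the margin.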